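Let me write the step out: `COC(=O)O[c:2]1nc[cH:3][n:6][n:9]1.Clc1cccc([C:1]#[CH:4])c1>>COC(=O)O[c:2]1nc[cH:3][c:1](-c2cccc(Cl)c2)[cH:4]1.[N:6]#[N:9]`. C2-C4 forms and C3-C1 forms. C2-N9 breaks and N6-C3 breaks. The atoms N6 and N9 leave as `N#N`. The ring of `COC(=O)O[c:2]1nc[cH:3][n:6][n:9]1` has six atoms, three of them nitrogen. The ring of `COC(=O)O[c:2]1[cH:4][c:1](-c2cccc(Cl)c2)[cH:3]cn1` has six atoms, one of them nitrogen. The methoxycarbonyloxy group on C2 and the chlorophenyl group on C1 ride along.

As drawn, from left to right, this step is a Diels-Alder reaction of a triazine or pyridazine with an alkyne in which dinitrogen leaves in the same kinetic step. From the saddle point the path followed at this level leads down to the aromatic ring and dinitrogen and passes the bicyclic adduct's geometry without stopping at a minimum.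

How high is the saddle point? In which kind of energy do I state it? From which zero do I count it? I settle the terms now: what follows is electronic energy at ωB97M-V/def2-TZVP on geometries from B3LYP-D3(BJ)/def2-SVP in the gas phase, with each barrier counted from the separated molecules, wherever nothing else is named. The saddle point carries a barrier that comes to 23.3 kcal/mol in electronic energy above the separated molecules at ωB97M-V/def2-TZVP//B3LYP-D3(BJ)/def2-SVP in the gas phase. That is my base number.

I go on to zero-point energy. The calculation places here a barrier that comes to 23.7 kcal/mol in electronic energy with zero-point energy above the separated molecules at ωB97M-V/def2-TZVP//B3LYP-D3(BJ)/def2-SVP in the gas phase. The enthalpy of activation is the difference in enthalpy between the saddle point and the starting molecules, with the thermal energy and the pressure-volume term counted on top of the electronic and zero-point energy. I now have a barrier that comes to 23.4 kcal/mol in enthalpy above the separated molecules at ωB97M-V/def2-TZVP//B3LYP-D3(BJ)/def2-SVP in the gas phase. Then free energy. My count stands at a barrier that comes to 37.0 kcal/mol in free energy (harmonic, 1 atm) above the separated molecules at ωB97M-V/def2-TZVP//B3LYP-D3(BJ)/def2-SVP in the gas phase. Now the low modes. Their treatment gives a barrier that comes to 38.3 kcal/mol in free energy (low modes after Grimme, 1 atm) above the separated molecules at ωB97M-V/def2-TZVP//B3LYP-D3(BJ)/def2-SVP in the gas phase. The last switch is the standard state. For the harmonic treatment I have a barrier that comes to 35.1 kcal/mol in free energy (harmonic, 1 M) above the separated molecules at ωB97M-V/def2-TZVP//B3LYP-D3(BJ)/def2-SVP in the gas phase. For the low-mode treatment I have a barrier that comes to 36.4 kcal/mol in free energy (low modes after Grimme, 1 M) above the separated molecules at ωB97M-V/def2-TZVP//B3LYP-D3(BJ)/def2-SVP in the gas phase.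

Now the zero of the count. Everything so far starts from the separated molecules. The two partners also form a complex, and that minimum stands at the reactant end of the path. I move the zero there. The saddle point then carries a barrier that comes to 30.4 kcal/mol in electronic energy above the complex of the two partners at ωB97M-V/def2-TZVP//B3LYP-D3(BJ)/def2-SVP in the gas phase. I keep this zero and take enthalpy. I find a barrier that comes to 28.9 kcal/mol in enthalpy above the complex of the two partners at ωB97M-V/def2-TZVP//B3LYP-D3(BJ)/def2-SVP in the gas phase. I keep it for free energy, harmonic to begin with. That comes out as a barrier that comes to 32.0 kcal/mol in free energy (harmonic, 1 atm) above the complex of the two partners at ωB97M-V/def2-TZVP//B3LYP-D3(BJ)/def2-SVP in the gas phase. With the low modes reworked I arrive at a barrier that comes to 31.1 kcal/mol in free energy (low modes after Grimme, 1 atm) above the complex of the two partners at ωB97M-V/def2-TZVP//B3LYP-D3(BJ)/def2-SVP in the gas phase.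

How far apart do the two zeros lie? Counted from the complex of the two partners the barrier in electronic energy at B3LYP-D3(BJ)/def2-SVP in the gas phase is 10.2 kcal/mol higher than counted from the separated molecules. The depth of the complex is no sharp number here: in a double-zeta basis close partners borrow each other's basis functions, and that lowers both the complex and the transition state by a few kcal/mol against the separated molecules.

Where does the step lead? The path has a -92.2 kcal/mol reaction energy in electronic energy between the minima at the two ends of the path at B3LYP-D3(BJ)/def2-SVP in the gas phase. The step has a -97.2 kcal/mol reaction energy in electronic energy between the minima at the two ends of the path at ωB97M-V/def2-TZVP//B3LYP-D3(BJ)/def2-SVP in the gas phase.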